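`C/[C:1](C1OCCO1)=[S+:5]\[O-:8].FC(F)(F)[C:6]#[CH:4]`

How much of this ring closure changes when the 1,3-dioxolan-2-yl group on C1 is replaced by an ethoxycarbonyl group?

The 1,3-dioxolan-2-yl member runs `C/[C:1](C1OCCO1)=[S+:5]\[O-:8].FC(F)(F)[C:6]#[CH:4]>>C[C@@:1]1(C2OCCO2)[S:5][O:8][C:6](C(F)(F)F)=[CH:4]1`. The ethoxycarbonyl member runs `CCOC(=O)/[C:1](C)=[S+:5]/[O-:8].FC(F)(F)[C:6]#[CH:4]>>CCOC(=O)[C@:1]1(C)[S:5][O:8][C:6](C(F)(F)F)=[CH:4]1`. In each, C1, S5 and O8 form a chain, with a double bond between C1 and S5 and formal charges on S5 and O8. The partner carries the triple bond C4-C6, with a trifluoromethyl group on C6. Two bonds form, C1-C4 and O8-C6, and a ring of five atoms closes through C1, S5, O8, C6 and C4. C1-S5 drops to a single bond, and C4-C6 is drawn double in the product. A methyl group stands on C1 in both members, and only the other group on C1 differs. The varied group thus sits directly on an atom that gains a bond, while O8, the other atom that gains one, lies two bonds away from C1.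

What has to be known? Does the swap show in the barrier? Does it show at C1 alone, or at O8 as well? Does it reach the end of the step? A drawing answers none of these.

Begin with the barrier, and with the terms on which it is stated: unless the sentence names something else, read every energy as electronic energy at ωB97M-V/def2-TZVP on geometries from B3LYP-D3(BJ)/def2-SVP in the gas phase and every barrier as measured from the separated molecules. What does the swap do to it? From the 1,3-dioxolan-2-yl member to the ethoxycarbonyl member the barrier in electronic energy above the separated molecules at ωB97M-V/def2-TZVP//B3LYP-D3(BJ)/def2-SVP in the gas phase goes up by 2.0 kcal/mol, from 20.6 kcal/mol to 22.6 kcal/mol.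

A barrier is one number, and it leaves the saddle point unseen. What does each transition state look like? The terms for that come from a different scheme: charges are IAO charges and bond orders are Wiberg bond orders in the IAO basis, at B3LYP-D3(BJ)/def2-SVP. Along the path, the transition state is early in both members.

Start at C1, the atom that bears the varied group and takes up C1-C4. What charge does it carry at the saddle point? The charge on C1 at the transition state of the 1,3-dioxolan-2-yl member, -0.13 e, is more positive than that at the transition state of the ethoxycarbonyl member, -0.16 e. Then the other new bond, O8-C6. What sits on O8? The optimised structures show O8 with a charge of -0.68 e at the transition state of the 1,3-dioxolan-2-yl member and O8 with a charge of -0.66 e at the transition state of the ethoxycarbonyl member.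

The progress of the new bonds and the rest of the ring still have to be checked. The two members are about the same in the mean share of their change in bond order that the two forming bonds have made, the charge on C4, the charge on C6 and the synchronicity, all at the transition state.

Where does the step end? Each member ends in its closed ring, and the reaction energy in electronic energy between the separate, relaxed molecules of the two sides at ωB97M-V/def2-TZVP//B3LYP-D3(BJ)/def2-SVP in the gas phase for the ethoxycarbonyl member, -52.8 kcal/mol, is higher than that for the 1,3-dioxolan-2-yl member, -56.9 kcal/mol.

Is the effect on the barrier tied to one level of theory? The barrier in electronic energy above the separated molecules at B3LYP-D3(BJ)/def2-SVP in the gas phase for the ethoxycarbonyl member, 13.3 kcal/mol, is higher than that for the 1,3-dioxolan-2-yl member, 10.7 kcal/mol.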